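The bonds to be made and broken stand in the labels of `Cl[C:5]#[N+:8][O-:2].C[C@H](Br)[CH:4]=[O:9]>>C[C@H](Br)[C@H:4]1[O:2][N:8]=[C:5](Cl)[O:9]1`. As drawn, from left to right, this step is a 1,3-dipolar cycloaddition of a nitrile oxide to a carbonyl group. C5-O9 and O2-C4 are the two bonds that form. The nitrile oxide `[O-:2][N+:8]#[C:5]Cl` carries chlorine on C5, which is triply bonded to N8; N8 bears the formal positive charge and O2 the formal negative one. The aldehyde `C[C@H](Br)[CH:4]=[O:9]` has its carbonyl group at C4 and O9, with one hydrogen on C4 and, as the other neighbour of C4, a stereocentre bearing bromine and a methyl group. O9-C4 drops to a single bond, and C5-N8, drawn triple in the nitrile oxide, is drawn double in `C[C@H](Br)[C@H:4]1[O:2][N:8]=[C:5](Cl)[O:9]1`. That product holds a five-membered ring of C4, O2, N8, C5 and O9 and carries no formal charge, and C4 is a stereocentre in it. A solvent model enters by single points alone, on the geometries optimised in the gas phase; all barriers rest on electronic energies from B3LYP-D3(BJ)/def2-SVP; as its zero a barrier has the separated molecules. This step's barrier stands at 5.3 kcal/mol in the gas phase and at 6.8 kcal/mol in a conductor-like polarizable continuum model of toluene: the change of medium shifts the barrier by +1.5 kcal/mol. With 72 steps of this class counted, the barrier shifts by a median of +1.5 kcal/mol, in eight of ten steps by +1.2 kcal/mol to +1.9 kcal/mol; this step is one of the counted; it lies within that span. If a further step of this class is in question, the barrier in the gas phase plus 1.5 kcal/mol serves as the estimate of the one in the conductor-like model of toluene, in most cases within 0.4 kcal/mol, the span's greatest distance from the median; no error of a continuum model is in that margin, only the spread of the shift. Put to this step, the rule gives 5.3 kcal/mol plus 1.5 kcal/mol, or 6.8 kcal/mol: to the tenth the barrier computed in the conductor-like model of toluene; had nothing been added, 1.5 kcal/mol would lie between the two.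

How often such an estimate holds was counted on some computed cases of the class; for further cases it may hold less often.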